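The left side of `C[Si](C)(C)[CH:8]=[C:2]=O.CC(C)=[C:1]=[O:6]>>CC(C)=[C:1]1[C@H:8]([Si](C)(C)C)[C:2](=O)[O:6]1` holds two ketenes. In the first, C8 carries the trimethylsilyl group and one hydrogen, and it is double-bonded to C2, which bears the oxygen of that ketene. In the second, C1 is double-bonded to O6, and its other double bond runs to a carbon with two methyl groups. The reacting atoms are therefore the silyl-bearing end of one ketene and the carbon-oxygen unit of the other.

Which bonds have to change on the way to the right side? The new bond C8-C1 forms and the new bond C2-O6 forms, so a four-membered ring of C1, C8, C2 and O6 closes. C8-C2 drops to a single bond, and C1-O6 drops to a single bond. The trimethylsilyl group stays on C8, and C2 keeps its own oxygen as a carbonyl group. The carbon with the two methyl groups remains double-bonded to C1, now outside the ring. The step drawn here, read from left to right, is a [2+2] cycloaddition of two ketenes to a 4-alkylidene beta-lactone (the diketene type).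

Where do the structures of the calculation come from? The saddle point and the minima on both sides were optimised at B3LYP-D3(BJ)/def2-SVP, and each other level below is a single point on those structures. Two questions are open. How high does the saddle point stand above the two ketenes, and how far do the energies differ from level to level?

Start with the level of the structures themselves. Barriers are counted from the separated molecules; unless something else is named they are given in electronic energy, in the gas phase, at B3LYP-D3(BJ)/def2-SVP. The calculation has a barrier of 17.2 kcal/mol in electronic energy above the separated molecules at B3LYP-D3(BJ)/def2-SVP in the gas phase. For the two sides of the step, it has a reaction energy in electronic energy between the separate, relaxed molecules of the two sides at B3LYP-D3(BJ)/def2-SVP in the gas phase that comes to -27.9 kcal/mol.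

What does ωB97X-D/def2-SVP give? This level shares its basis set with the level of the structures. Its single points yield a barrier of 18.2 kcal/mol in electronic energy above the separated molecules at ωB97X-D/def2-SVP//B3LYP-D3(BJ)/def2-SVP in the gas phase. For the two sides, they yield a reaction energy in electronic energy between the separate, relaxed molecules of the two sides at ωB97X-D/def2-SVP//B3LYP-D3(BJ)/def2-SVP in the gas phase that comes to -33.2 kcal/mol.

The next question concerns M06-2X/6-311+G(d,p), which has another basis set. Its single points return a barrier of 18.9 kcal/mol in electronic energy above the separated molecules at M06-2X/6-311+G(d,p)//B3LYP-D3(BJ)/def2-SVP in the gas phase. In electronic energy in the gas phase, the change from B3LYP-D3(BJ)/def2-SVP to M06-2X/6-311+G(d,p)//B3LYP-D3(BJ)/def2-SVP raises the barrier, counted from the separated molecules, by 1.7 kcal/mol. The step then shows a reaction energy in electronic energy between the separate, relaxed molecules of the two sides at M06-2X/6-311+G(d,p)//B3LYP-D3(BJ)/def2-SVP in the gas phase that comes to -26.1 kcal/mol.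

Where does the remaining level, PBE0-D3(BJ)/def2-TZVP, place the saddle point? Its single points come out as a barrier of 16.7 kcal/mol in electronic energy above the separated molecules at PBE0-D3(BJ)/def2-TZVP//B3LYP-D3(BJ)/def2-SVP in the gas phase. In electronic energy in the gas phase, the change from B3LYP-D3(BJ)/def2-SVP to PBE0-D3(BJ)/def2-TZVP//B3LYP-D3(BJ)/def2-SVP moves the barrier, counted from the separated molecules, by 0.5 kcal/mol, which counts as about the same. For the two sides, the step ends with a reaction energy in electronic energy between the separate, relaxed molecules of the two sides at PBE0-D3(BJ)/def2-TZVP//B3LYP-D3(BJ)/def2-SVP in the gas phase that comes to -29.8 kcal/mol.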